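A: Two bonds carry this step, one to make and one to break: `CCC[N+:9]([B-:3](F)(F)[CH2:2][CH:5]=[CH2:8])=[CH2:7]>>CCC[N:9]([B:3](F)F)[CH2:7][CH2:8][CH:5]=[CH2:2]`. C8-C7 forms and C2-B3 breaks.

B: What else changes in the drawing?

A: The allyl chain runs C2, C5, C8. It is held on boron through C2 and ends up on C7 through C8, so C8-C5 drops to a single bond and C5-C2 rises to a double bond. N9-C7 drops to a single bond as well. The reactant carries a formal negative charge on B3 and a formal positive charge on N9, and the product carries neither.

B: Which atoms make up the ring?

A: C7, C8, C5, C2, B3 and N9, a ring of six atoms, and its shape at the saddle point is a boat. The step drawn here, read from left to right, is a transfer of the allyl group from boron to the imine carbon within the adduct of an allylborane with an imine, over a ring of six, giving an aminoborane.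

B: How high is that saddle point? And is "the barrier" one number or several?

A: First comes the setting, unless another is named: electronic energy, ωB97M-V/def2-TZVP//B3LYP-D3(BJ)/def2-SVP, the gas phase, with a barrier measured from the reactant at its lowest located minimum. For this saddle point the calculation finds a barrier of 15.4 kcal/mol in electronic energy above the reactant at its lowest located minimum at ωB97M-V/def2-TZVP//B3LYP-D3(BJ)/def2-SVP in the gas phase.

B: What happens if we keep the geometries and change the method for the energy?

A: On the geometries optimised at B3LYP-D3(BJ)/def2-SVP, the saddle point's and those of the minima on both sides, the barrier in electronic energy above the reactant at its lowest located minimum in the gas phase comes to 11.2 kcal/mol at B3LYP-D3(BJ)/def2-SVP, 13.0 kcal/mol at M06-2X/6-31G(d), 14.4 kcal/mol at M06-2X/def2-TZVP, 13.9 kcal/mol at ωB97X-D/def2-SVP and 15.4 kcal/mol at ωB97M-V/def2-TZVP.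

B: And each of those against the method that made the geometries?

A: Take them one at a time. To begin, set against B3LYP-D3(BJ)/def2-SVP, M06-2X/6-31G(d)//B3LYP-D3(BJ)/def2-SVP raises the barrier, counted from the reactant at its lowest located minimum, by 1.8 kcal/mol; both barriers are in electronic energy in the gas phase. Then, set against B3LYP-D3(BJ)/def2-SVP, M06-2X/def2-TZVP//B3LYP-D3(BJ)/def2-SVP raises the barrier, counted from the reactant at its lowest located minimum, by 3.2 kcal/mol; both barriers are in electronic energy in the gas phase. The third comparison is this: set against B3LYP-D3(BJ)/def2-SVP, ωB97X-D/def2-SVP//B3LYP-D3(BJ)/def2-SVP raises the barrier, counted from the reactant at its lowest located minimum, by 2.7 kcal/mol; both barriers are in electronic energy in the gas phase.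

B: What do the surroundings do to the barrier?

A: Four continuum calculations address that. At B3LYP-D3(BJ)/def2-SVP, in electronic energy, a conductor-like polarizable continuum model of acetonitrile in place of the gas phase raises the barrier, counted from the reactant at its lowest located minimum, by 3.4 kcal/mol. Alongside it, at B3LYP-D3(BJ)/def2-SVP, in electronic energy, the SMD (solvation model based on density) continuum model of acetonitrile in place of the gas phase raises the barrier, counted from the reactant at its lowest located minimum, by 3.7 kcal/mol. Next, at B3LYP-D3(BJ)/def2-SVP, in electronic energy, a conductor-like polarizable continuum model of toluene in place of the gas phase raises the barrier, counted from the reactant at its lowest located minimum, by 1.9 kcal/mol. The fourth case completes them: at B3LYP-D3(BJ)/def2-SVP, in electronic energy, the SMD (solvation model based on density) continuum model of toluene in place of the gas phase raises the barrier, counted from the reactant at its lowest located minimum, by 1.7 kcal/mol.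

B: Where does the step lead?

A: The path has a reaction energy that comes to -23.9 kcal/mol in electronic energy between the minima at the two ends of the path at B3LYP-D3(BJ)/def2-SVP in the gas phase. It also has a reaction energy that comes to -24.5 kcal/mol in electronic energy between the minima at the two ends of the path at ωB97M-V/def2-TZVP//B3LYP-D3(BJ)/def2-SVP in the gas phase.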